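What exactly happens, bond by bond, when this nitrone meets this small ring alkene?

Let us start with the drawing and read it slowly: `C/[N+:5]([O-:8])=[CH:4]/c1cccc(C#N)c1.C[C:6]1=[CH:1]C1>>C[N:5]1[O:8][C@:6]2(C)C[C@@H:1]2[C@@H:4]1c1cccc(C#N)c1`. On the left, N5 carries a methyl group and is bonded to O8. N5 holds the positive formal charge and O8 the negative one. N5 is double-bonded to C4, and C4 carries one hydrogen and a phenyl ring with a cyano group in the meta position. In the other partner, C6 and C1 share the double bond of a three-membered ring. C6 carries a methyl group, C1 carries one hydrogen, and the third ring atom is a methylene group.

Now compare the two sides. Two new bonds form, C4-C1 and O8-C6. C4-N5 drops to a single bond, and so does C1-C6. The product as drawn holds a five-membered ring fused to a three-membered ring. In it, O8 stands between N5 and C6, C6 keeps its methyl group, and C1 keeps its hydrogen. The methylene group stays bonded to both C6 and C1.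

As drawn, from left to right, this step is a 1,3-dipolar cycloaddition of a nitrone to an alkene. The group on the reacting carbon of the ring sits under the dipole's middle atom, and the ring that holds the reacting double bond points away from that atom.

The drawing leaves two matters open, the place of the transition state on the path and the timing of the two new bonds, so let us walk along the path from the reactant end. One convention holds for all that comes: unless something else is named, barriers are counted from the complex of the two partners and given in electronic energy, in the gas phase, at B3LYP-D3(BJ)/def2-SVP. Bond orders are Wiberg bond orders in the IAO basis.

Keep your eye on two pairs of atoms, C4 with C1 and O8 with C6: the point at 4% of the stretch of the path in which the bonds change has an electronic energy at B3LYP-D3(BJ)/def2-SVP in the gas phase of 5.9 kcal/mol above the complex of the two partners, with 2.72 Å for C4-C1 (bond order 0.05), 2.55 Å for O8-C6 (0.06).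

Where does the transition state lie? The transition state lies at 38% of the stretch of the path in which the bonds change. The saddle point carries a barrier of 11.7 kcal/mol at B3LYP-D3(BJ)/def2-SVP in the gas phase, in electronic energy, above the complex of the two partners. Beside that number stands a barrier of 14.7 kcal/mol at ωB97M-V/def2-TZVP//B3LYP-D3(BJ)/def2-SVP in the gas phase, in electronic energy, above the complex of the two partners. At the transition state the reacting atoms form a ring of five atoms.

Which of the two new bonds has come further at that saddle point? O8-C6 and C4-C1 are about equally far along at the transition state. And do they change together or one after the other along the path? Along the path C4-C1 and O8-C6 change together. Bond by bond, C4-C1 reaches half of its change at 54% of the stretch of the path in which the bonds change, and O8-C6 reaches half of its change at 55% of that stretch. The path has a single stage.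

Now return to the same two pairs, C4 with C1 and O8 with C6: the point at 97% of the stretch of the path in which the bonds change has an electronic energy at B3LYP-D3(BJ)/def2-SVP in the gas phase of 28.8 kcal/mol below the complex of the two partners, with 1.65 Å for C4-C1 (bond order 0.91), 1.55 Å for O8-C6 (0.86).

From the point at 97% of that stretch the energy has 10.9 kcal/mol yet to fall to the minimum at the product end of the path. The step as a whole has a reaction energy of -39.7 kcal/mol at B3LYP-D3(BJ)/def2-SVP in the gas phase, in electronic energy, between the minima at the two ends of the path.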